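The reactant `CCOC(=O)[C:5]#[C:7][CH2:6][O:8][CH:1]=[CH2:9]` carries an ethyl ester on the alkyne carbon C5. The other alkyne carbon, C7, is joined to the methylene C6, and C6 is bound to the ether oxygen O8. On the far side of O8 stands a vinyl group, C1 and its terminal methylene C9. In the product `CCOC(=O)[C:5]([CH2:9][CH:1]=[O:8])=[C:7]=[CH2:6]` C9 is attached to C5, the oxygen belongs to an aldehyde, and C5, C7 and C6 make up an allene that still bears the ester. Read off the drawings, C9-C5 forms and O8-C6 breaks. C1-O8 rises to a double bond, as does C6-C7. C9-C1 drops to a single bond, and the triple bond C7-C5 becomes a double bond. At the transition state the reacting atoms form a ring of six atoms.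

The forecaster reasoned that trading a carbon-oxygen single bond and a carbon-carbon pi bond for a carbon-carbon sigma bond and a strong carbonyl should release energy. It reasoned that turning an alkyne into an allene would take back part of this release. The forecaster thought that the ester would pull electron density from the alkyne, so that C9 should approach C5 more easily. It expected the ester to stabilise the allene of the product slightly as well. The barrier was therefore expected to lie somewhat below that of a propargyl vinyl ether without such a group.

An energy needs its convention: what follows is electronic energy at ωB97M-V/def2-TZVP on geometries from B3LYP-D3(BJ)/def2-SVP in the gas phase wherever nothing else is named, with each barrier counted from the reactant at its lowest located minimum. For this saddle point the calculation gives a 31.4 kcal/mol barrier in electronic energy above the reactant at its lowest located minimum at ωB97M-V/def2-TZVP//B3LYP-D3(BJ)/def2-SVP in the gas phase. The blind forecast of 26.0 kcal/mol for the barrier in electronic energy above the reactant at its lowest located minimum at ωB97M-V/def2-TZVP//B3LYP-D3(BJ)/def2-SVP in the gas phase came out 5.4 kcal/mol too low. For the two sides of the step the computed result is a reaction energy of -26.6 kcal/mol in electronic energy between the separate, relaxed molecules of the two sides at ωB97M-V/def2-TZVP//B3LYP-D3(BJ)/def2-SVP in the gas phase. As to this energy of reaction, the blind forecast of -20.0 kcal/mol for the reaction energy in electronic energy between the separate, relaxed molecules of the two sides at ωB97M-V/def2-TZVP//B3LYP-D3(BJ)/def2-SVP in the gas phase came out 6.6 kcal/mol too high.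

The count can also start elsewhere. Taken from the end of the path, the same saddle point has a 31.4 kcal/mol barrier in electronic energy above the minimum at the reactant end of the path at ωB97M-V/def2-TZVP//B3LYP-D3(BJ)/def2-SVP in the gas phase.

The remaining variable is the level of theory: on the geometries optimised at B3LYP-D3(BJ)/def2-SVP, the saddle point's and those of the minima on both sides, the barrier in electronic energy above the reactant at its lowest located minimum in the gas phase comes to 26.8 kcal/mol at B3LYP-D3(BJ)/def2-SVP, 30.4 kcal/mol at M06-2X/6-31G(d), 31.4 kcal/mol at ωB97X-D/def2-SVP, 32.2 kcal/mol at ωB97X-D/def2-TZVP and 31.4 kcal/mol at ωB97M-V/def2-TZVP. Each shift is stated against the level of the geometries. Set against B3LYP-D3(BJ)/def2-SVP, M06-2X/6-31G(d)//B3LYP-D3(BJ)/def2-SVP raises the barrier, counted from the reactant at its lowest located minimum, by 3.7 kcal/mol, both in electronic energy in the gas phase. With another functional in the same basis as the geometry, set against B3LYP-D3(BJ)/def2-SVP, ωB97X-D/def2-SVP//B3LYP-D3(BJ)/def2-SVP raises the barrier, counted from the reactant at its lowest located minimum, by 4.6 kcal/mol, both in electronic energy in the gas phase. Finally, set against B3LYP-D3(BJ)/def2-SVP, ωB97X-D/def2-TZVP//B3LYP-D3(BJ)/def2-SVP raises the barrier, counted from the reactant at its lowest located minimum, by 5.4 kcal/mol, both in electronic energy in the gas phase.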